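`C[c:6]1[cH:9][cH:1]c(=O)o[cH:3]1.FC(F)(F)[C:2]#[CH:5]>>C[C:6]1=[CH:9][C@@H:1]2C(=O)O[C@H:3]1[CH:5]=[C:2]2C(F)(F)F`

`C[c:6]1[cH:9][cH:1]c(=O)o[cH:3]1.C1CC1[C:2]#[CH:5]>>C[C:6]1=[CH:9][C@@H:1]2C(=O)O[C@H:3]1[CH:5]=[C:2]2C1CC1`

Each of the two reactions drawn here, read from left to right, is a Diels-Alder reaction of a 2-pyrone with an alkyne.

The pyrone is common to both reactions: in the trifluoromethyl member and in the cyclopropyl member it is the same six-membered lactone, with one ring oxygen, one ring carbonyl group and one methyl group. Four of its ring carbons, C1, C9, C6 and C3, make up the diene; C1 stands next to the carbonyl carbon, C3 next to the ring oxygen, and the methyl group sits on C6. The partner in each member is a terminal alkyne, with the hydrogen on C5 and the varied group on C2. Two bonds form, C1-C2 and C3-C5, and no bond breaks. As drawn, C9-C6 rises to a double bond, C1-C9 and C6-C3 drop to single bonds, and the triple bond C2-C5 becomes a double bond. The one group that is changed sits on C2: a trifluoromethyl group in the trifluoromethyl member, a cyclopropyl group in the cyclopropyl member. It stands directly on a reacting atom, the alkyne carbon that bonds to C1. Each product is a bridged bicyclic lactone with C1 and C3 as bridgeheads, joined by the ester unit, by C9-C6 and by C2-C5, and the group remains on C2, an alkene carbon beside C1.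

The zero of both barriers is the separated molecules; all barriers here come from one level, B3LYP-D3(BJ)/def2-SVP, in the gas phase; each structure is optimised at B3LYP-D3(BJ)/def2-SVP, and the harmonic frequencies are computed on it at the same level; a gap is called only where it is larger than 1.0 kcal/mol; the free energies are for 298.15 K, each molecule taken as an ideal gas at 1 atm; two freely moving molecules have become one body at the saddle point, which trades translation and rotation for vibration, and the free energy counts this trade where the electronic energy does not. The barriers in electronic energy are 15.5 kcal/mol for the trifluoromethyl member and 17.8 kcal/mol for the cyclopropyl member: the two lie 2.3 kcal/mol apart, and the trifluoromethyl member has the lower barrier. For the trifluoromethyl member the barrier in free energy is 27.2 kcal/mol, for the cyclopropyl member it is 30.8 kcal/mol: the trifluoromethyl member has the lower barrier, by 3.6 kcal/mol. Between electronic energy and free energy the two barriers move by +11.7 kcal/mol (the trifluoromethyl member) and +13.0 kcal/mol (the cyclopropyl member); the cyclopropyl member's barrier less the trifluoromethyl member's makes a gap of +2.3 kcal/mol before the change and of +3.6 kcal/mol after, a move of 1.3 kcal/mol. For the 533 pairs counted in this class, which 315 reactions make up, a barrier's move has a median size of 13.3 kcal/mol, a gap's move one of 0.6 kcal/mol, and eight of ten gaps move by no more than 1.9 kcal/mol; where the gap is called in electronic energy, in 344 pairs, the order holds in free energy in 265, turns in 4 and is too close to call in 75; this pair is among those counted. Turning to a further pair of the class, carry the gap over from electronic energy to free energy unchanged and allow 1.9 kcal/mol, which covers eight cases of ten; a barrier by itself moves by 13.3 kcal/mol in the median, at least twice as far as a gap (0.6 kcal/mol); these numbers are on the change of the kind of energy alone, not on how true the harmonic treatment is. For this pair the gap's move is 1.3 kcal/mol: within the 1.9 kcal/mol that covers eight cases of ten; the order of the two holds, with the trifluoromethyl member the lower in electronic energy as in free energy.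

How often such an estimate holds was counted on some computed cases of the class; for further cases it may hold less often.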